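`CC1N[C:4](C)(C)[C:1]1=O.[OH2:8]`

As drawn, C4 bears two methyl groups and C1 a carbonyl oxygen: `CC1N[C:4](C)(C)[C:1]1=O.[OH2:8]>>CC(N[CH:4](C)C)[C:1](=O)[OH:8]`. In this step, as in every member of its class, a carbon-hydrogen bond forms, a carbon-oxygen bond forms, a carbon-carbon bond breaks and a hydrogen-oxygen bond breaks; the members are steps that start from two molecules, all from a public data set and recomputed here. The class takes in which changing bonds share an atom and leaves out all else in a structure; in size the members go up to 10 non-hydrogen atoms.

What is the organic molecule? It is a four-membered ring of C1, C4, a nitrogen and a third carbon. The nitrogen carries one hydrogen and links C4 to that third carbon, which bears a methyl group and a hydrogen and closes the ring onto C1. C1 is a ketone carbon inside the ring.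

What is its partner? It is water, in which O8 bears H8 and one other hydrogen.

Which bonds change? C4-C1 breaks, and the ring opens there. O8-H8 breaks as well. C1-O8 forms, and C4-H8 forms. At the saddle point C1, C4, H8 and O8 make up a ring of four atoms.

What is new in the product? It is an open chain. C1 is now the carbon of a carboxylic acid, with the hydroxy oxygen O8 and the carbonyl oxygen. C4 now bears the former H8, and with its two methyl groups it is an isopropyl group on the nitrogen.

Both barriers count from the separated molecules, at B3LYP-D3(BJ)/def2-SVP in the gas phase, with geometries and harmonic frequencies of that level; in this class two molecules meet at the saddle point. The zero-point energy is the vibrational energy left at absolute zero; the saddle point's share less the starting point's is added to the electronic barrier. -0.7 kcal/mol: that is the correction of this step, whose barrier is 46.9 kcal/mol in electronic energy and 46.2 kcal/mol with zero-point energy. -3.2 kcal/mol is the median correction over 66 of the class's steps, and -4.1 kcal/mol to -1.3 kcal/mol holds four in five of them; the step told here lies over that range. An estimate for a further step of the class: its electronic barrier with 3.2 kcal/mol taken off, give or take 1.9 kcal/mol; at least four counted steps in five bear that out. For this step the median correction gives 43.7 kcal/mol, the computed barrier 46.2 kcal/mol: a gap of 2.5 kcal/mol, outside the margin. With the geometries unchanged, a better level, ωB97M-V/def2-TZVP, gives this step an electronic barrier of 56.5 kcal/mol.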